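Which bonds have to be made here, and which have to go? Take the step as drawn, `c1csc([C:1]#[N+:2][O-:6])c1.Cl[CH:8]=[CH2:4]>>Cl[C@@H:8]1[C:1](c2cccs2)=[N:2][O:6][CH2:4]1`, and read it bond by bond. C1-C8 forms, and O6-C4 forms. Nothing on the drawing breaks outright: C8-C4 drops to a single bond, and C1-N2, drawn triple on the left, ends as a double bond. Now follow the atoms around and you will see that C1, N2, O6, C4 and C8 close a ring of five atoms. The chlorine stays on C8, and C1 keeps its sulfur-containing ring. The step drawn here, read from left to right, is a 1,3-dipolar cycloaddition of a nitrile oxide to an alkene.

So how high is the barrier? And when you quote it, which number do you mean, given that one saddle point can be quoted in several correct ways? Let us fix a reference. Energies are given in electronic energy at ωB97M-V/def2-TZVP//B3LYP-D3(BJ)/def2-SVP in the gas phase and a barrier is counted from the separated molecules, unless something else is named. On that footing, the calculation gives a 14.9 kcal/mol barrier in electronic energy above the separated molecules at ωB97M-V/def2-TZVP//B3LYP-D3(BJ)/def2-SVP in the gas phase.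

Now walk through the kinds of energy, one at a time. Zero-point energy is the vibrational energy that a molecule keeps even at absolute zero. With that term in place, you have a 15.8 kcal/mol barrier in electronic energy with zero-point energy above the separated molecules at ωB97M-V/def2-TZVP//B3LYP-D3(BJ)/def2-SVP in the gas phase. For enthalpy, you read a 15.2 kcal/mol barrier in enthalpy above the separated molecules at ωB97M-V/def2-TZVP//B3LYP-D3(BJ)/def2-SVP in the gas phase. And free energy? Here you meet a 28.0 kcal/mol barrier in free energy (harmonic, 1 atm) above the separated molecules at ωB97M-V/def2-TZVP//B3LYP-D3(BJ)/def2-SVP in the gas phase. Switch the treatment of the low modes and you have a 28.6 kcal/mol barrier in free energy (low modes after Grimme, 1 atm) above the separated molecules at ωB97M-V/def2-TZVP//B3LYP-D3(BJ)/def2-SVP in the gas phase. What about the standard state? Switch that as well, and the two treatments show a 26.1 kcal/mol barrier in free energy (harmonic, 1 M) above the separated molecules at ωB97M-V/def2-TZVP//B3LYP-D3(BJ)/def2-SVP in the gas phase and a 26.7 kcal/mol barrier in free energy (low modes after Grimme, 1 M) above the separated molecules at ωB97M-V/def2-TZVP//B3LYP-D3(BJ)/def2-SVP in the gas phase.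

Next, keep the geometries and vary the level of theory. The barrier in electronic energy above the separated molecules in the gas phase, always with the saddle point and the minima on both sides as optimised at B3LYP-D3(BJ)/def2-SVP, comes to 10.2 kcal/mol at B3LYP-D3(BJ)/def2-SVP, 8.7 kcal/mol at B3LYP-D3(BJ)/6-31G(d), 14.2 kcal/mol at M06-2X/6-31G(d), 12.8 kcal/mol at PBE0-D3(BJ)/def2-TZVP and 14.9 kcal/mol at ωB97M-V/def2-TZVP. How does each compare with the level of the geometry itself? Take them in turn. From B3LYP-D3(BJ)/def2-SVP to B3LYP-D3(BJ)/6-31G(d)//B3LYP-D3(BJ)/def2-SVP the barrier, counted from the separated molecules, falls by 1.5 kcal/mol; both barriers are in electronic energy in the gas phase. Then, from B3LYP-D3(BJ)/def2-SVP to M06-2X/6-31G(d)//B3LYP-D3(BJ)/def2-SVP the barrier, counted from the separated molecules, rises by 4.0 kcal/mol; both barriers are in electronic energy in the gas phase. And finally, from B3LYP-D3(BJ)/def2-SVP to PBE0-D3(BJ)/def2-TZVP//B3LYP-D3(BJ)/def2-SVP the barrier, counted from the separated molecules, rises by 2.6 kcal/mol; both barriers are in electronic energy in the gas phase.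

What happens when you surround the molecules with a solvent model? Going from the gas phase to a conductor-like polarizable continuum model of acetonitrile at B3LYP-D3(BJ)/def2-SVP, in electronic energy, raises the barrier, counted from the separated molecules, by 1.5 kcal/mol. Try the second model of that solvent, and going from the gas phase to the SMD (solvation model based on density) continuum model of acetonitrile at B3LYP-D3(BJ)/def2-SVP, in electronic energy, raises the barrier, counted from the separated molecules, by 1.2 kcal/mol. Turn to the other solvent: going from the gas phase to a conductor-like polarizable continuum model of toluene at B3LYP-D3(BJ)/def2-SVP, in electronic energy, moves the barrier, counted from the separated molecules, by 0.8 kcal/mol: the two values count as about the same. In its second model, going from the gas phase to the SMD (solvation model based on density) continuum model of toluene at B3LYP-D3(BJ)/def2-SVP, in electronic energy, raises the barrier, counted from the separated molecules, by 1.2 kcal/mol.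

Where does the step lead, once the ring has closed? The step has a -45.2 kcal/mol reaction energy in electronic energy between the minima at the two ends of the path at ωB97M-V/def2-TZVP//B3LYP-D3(BJ)/def2-SVP in the gas phase. The calculation finds a -36.2 kcal/mol reaction energy in electronic energy between the minima at the two ends of the path at B3LYP-D3(BJ)/def2-SVP in the gas phase.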